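Question: for the ring-forming addition `Clc1ccccc1[C:4]#[N+:7][O-:3].C[C:5](F)=[CH2:6]>>C[C@@:5]1(F)[C:4](c2ccccc2Cl)=[N:7][O:3][CH2:6]1`, how high is the barrier, how long are the two forming bonds at the saddle point, and where along the path does that saddle point lie?

The forecaster saw the drawn structures, the list of bonds that change, and the level and medium that were asked about. It saw no energy, no length and no bond order. From the drawing alone the following can be read. Partner A is `[O-:3][N+:7]#[C:4]c1ccccc1Cl`, which bears O3, C4 and N7, and partner B is `[CH2:6]=[C:5](C)F`, which bears C5 and C6. In partner A the three atoms C4, N7 and O3 stand in a row, with a formal positive charge on N7 and a formal negative charge on O3, and C4 carries the chlorophenyl ring. In partner B the atom C5 bears a methyl group and a fluorine atom, while C6 is a methylene end. Two bonds form: C4-C5 closes between the two carbon atoms, and O3-C6 closes between the oxygen end and the methylene end. The product is a ring of five atoms in which C5 has become a stereocentre.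

The forecaster reasoned that the end of partner B bearing two substituents is the harder one to approach, so it expected the new carbon-carbon bond to be the longer of the two at the saddle point. It thought that both distances should lie in the range usual for additions of this kind. The forecaster judged that the chlorophenyl ring would be twisted out of conjugation by its chlorine atom (a mistaken premise, as the linear nitrile oxide group stays conjugated with the ring at any angle), and that the ring should therefore move the barrier neither up nor down. It pictured the fluorinated alkene as a middling partner, so the barrier was expected to be an ordinary one for this kind of addition when counted from the complex. The forecaster concluded that the geometry would still look like the two partners side by side, and that the saddle point should therefore be early.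

Now the calculation, beginning with the geometry. The path has a single stage, and at its saddle point the reacting atoms form a ring of five atoms. The motion across the top is marked by a single imaginary frequency of 472i cm-1. For the carbon-carbon contact the optimised structure has C4-C5 at 2.17 Å at the transition state, against C4-C5 at 1.52 Å at the product end of the path. On this distance, the blind forecast of 2.35 Å for C4-C5 at the transition state came out 0.18 Å too long. The oxygen end comes next: the same structure places O3-C6 at 2.24 Å, which is to be set beside O3-C6 at 1.44 Å at the product end of the path. The blind forecast of 2.20 Å for O3-C6 at the transition state came out 0.04 Å too short, which counts as a hit. The guess that the new carbon-carbon bond would be the longer of the two at the saddle point did not hold.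

Lengths say where the atoms stand; how much bonding has been made is a separate question. For what comes next, bond orders are Wiberg bond orders in the IAO basis and charges are IAO charges, at B3LYP-D3(BJ)/def2-SVP. At the carbon end, C4-C5 stands at 33% of its change in bond order at the transition state, and at the oxygen end, O3-C6 stands at 29% of its change in bond order. Over the pair, the two forming bonds have made 31% of their change in bond order on average. The bonds inside the partners can be asked about as well: partner A shows a C4-N7 bond order of 2.05 and an O3-N7 bond order of 1.40, and partner B shows a C5-C6 bond order of 1.56. As to the place of the saddle point on the path, the blind forecast that the transition state would be early holds: the saddle point is early.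

The flow of charge between the two molecules is the next item. Among the frontier orbitals, the gap from the HOMO of partner B to the LUMO of partner A at B3LYP-D3(BJ)/def2-SVP, 5.2 eV, is smaller than the gap from the HOMO of partner A to the LUMO of partner B at B3LYP-D3(BJ)/def2-SVP, 7.1 eV. In the saddle-point structure partner B has given up 0.04 e of charge at the transition state.

What is left is the energy. The convention is this: barriers are counted from the complex of the two partners; unless something else is named they are given in electronic energy, in the gas phase, at ωB97M-V/def2-TZVP//B3LYP-D3(BJ)/def2-SVP. The ring closure ends with a -39.1 kcal/mol reaction energy in electronic energy between the minima at the two ends of the path at ωB97M-V/def2-TZVP//B3LYP-D3(BJ)/def2-SVP in the gas phase. Two other functionals were also asked how high the saddle point stands. One of them gives a barrier of 21.3 kcal/mol in electronic energy above the complex of the two partners at PBE0-D3(BJ)/def2-TZVP//B3LYP-D3(BJ)/def2-SVP in the gas phase. The other gives a barrier of 27.1 kcal/mol in electronic energy above the complex of the two partners at M06-2X/def2-TZVP//B3LYP-D3(BJ)/def2-SVP in the gas phase. The value that answers the question is a barrier of 23.6 kcal/mol in electronic energy above the complex of the two partners at ωB97M-V/def2-TZVP//B3LYP-D3(BJ)/def2-SVP in the gas phase. Against this number, the blind forecast of 12.5 kcal/mol for the barrier in electronic energy above the complex of the two partners at ωB97M-V/def2-TZVP//B3LYP-D3(BJ)/def2-SVP in the gas phase came out 11.1 kcal/mol too low.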